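In `C[C:5](=O)[CH2:8]/[N:2]=[CH:6]/O>>C[C:5](=O)[N:2]1[CH:6](O)[CH2:8]1`, the bonds C8-C6 and C5-N2 have to be made and the bond C8-C5 has to be broken. The bonds that change in this step: a carbon-carbon bond forms, a carbon-nitrogen bond forms, a carbon-carbon bond breaks and a carbon-nitrogen double bond becomes a single bond; the members of its class, steps that start from one molecule, drawn from a public data set and recomputed here, share this pattern. For the class it counts which bonds change and which of them share an atom, nothing else in the molecule; no member has more than 10 non-hydrogen atoms. The reactant is an open chain with a ketone at one end and a hydroxyl group at the other. C5 is the ketone carbon: it carries a methyl group and the carbonyl oxygen, and its third neighbour is the methylene carbon C8. C8 is bonded to N2, which bears no hydrogen and is joined by a double bond to C6. C6 carries the hydroxyl group and one hydrogen. Both new bonds join atoms that stand one atom apart in the chain: C5 and N2 flank C8, while C8 and C6 flank N2. C6-N2 drops to a single bond. At the saddle point the reacting atoms form a ring of four atoms, C5, C8, C6 and N2. The product is an aziridine, with a new three-membered ring of N2, C6 and C8. N2 now bears the acetyl group, whose carbonyl at C5 has become an amide carbonyl, and C6 bears the hydroxyl group on the ring. On geometries from B3LYP-D3(BJ)/def2-SVP throughout: electronic energies in the gas phase, with barriers from the minimum at the reactant end of the path. This step's barrier reads 87.0 kcal/mol at B3LYP-D3(BJ)/def2-SVP and 83.4 kcal/mol at ωB97M-V/def2-TZVP, a move by -3.6 kcal/mol. The 101 steps of its class computed alike show -0.3 kcal/mol in the median for that change, eight of ten between -3.8 kcal/mol and +4.2 kcal/mol: this step lies inside that span. In the median the class hardly moves, by -0.3 kcal/mol: what matters is the allowance; take the barrier at B3LYP-D3(BJ)/def2-SVP of a next step computed alike and add the median of its class; the barrier at ωB97M-V/def2-TZVP should lie within 4.5 kcal/mol of that: the sum lay that near in eight of ten or more of the steps counted. Left as it stands, this step's 87.0 kcal/mol at B3LYP-D3(BJ)/def2-SVP lies 3.6 kcal/mol from its barrier at ωB97M-V/def2-TZVP; the class's median added gives a sum of 86.7 kcal/mol, 3.3 kcal/mol away: within the allowance. This step is itself among the 101 steps counted.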